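`N[C@@H:3]([CH3:7])[C@@H:5](N)[C:2](=O)O`

C7-C2, C5-C2 and C3-C7: which of these has to be made and which broken in `N[C@@H:3]([CH3:7])[C@@H:5](N)[C:2](=O)O>>N/[CH:3]=[CH:5]/N.O=[C:2](O)[CH3:7]`? In this step a carbon-carbon bond forms, two carbon-carbon bonds break and a carbon-carbon single bond becomes a double bond; the steps of its class, steps that start from one molecule, taken from two public data sets and computed anew, all share this pattern of bonds between the same elements. The sorting looks at the changing bonds and at which of them share an atom, at nothing beyond in the molecule; the members hold up to 10 non-hydrogen atoms.

What does the reactant hold at these atoms? It is a single open-chain amino acid with a backbone of four carbons. C2 is the carboxyl carbon, with its carbonyl oxygen and its hydroxyl group. C5 is bonded to C2 and bears an amino group and one hydrogen. C3 is bonded to C5 and bears the second amino group, one hydrogen and the methyl carbon C7.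

Which bonds change at the carboxyl carbon? C5-C2 breaks and C7-C2 forms. Which change at the other end of the methyl carbon? C3-C7 breaks, and C5-C3 rises to a double bond.

What is new in the products? There are two molecules. The new C7-C2 bond makes acetic acid, in which C2 now bears the methyl group. The new double bond makes a diaminoethene, drawn trans, in which C3 and C5 each bear one amino group and one hydrogen.

Which atoms react at the saddle point? There C2, C5, C3 and C7 form a ring of four atoms.

One level throughout, B3LYP-D3(BJ)/def2-SVP, gas phase, geometries and harmonic frequencies included; in this class one molecule passes through the saddle point; each barrier is taken from the minimum at the reactant end of the path. Vibrations keep half a quantum each even at absolute zero: the zero-point energy; its change on the way to the saddle point goes into the barrier. This step has an electronic barrier of 78.5 kcal/mol; with zero-point energy it stands at 75.4 kcal/mol: a correction of -3.1 kcal/mol. The class is counted over 406 steps: their median correction is -2.8 kcal/mol, and four in five of them fall between -3.8 kcal/mol and -2.0 kcal/mol; the step told here lies inside that range. An estimate for a further step of the class: its electronic barrier with 2.8 kcal/mol taken off, give or take 1.0 kcal/mol; at least four counted steps in five bear that out. Checked on this step itself: 75.7 kcal/mol from the rule, 75.4 kcal/mol from the calculation, a distance of 0.3 kcal/mol, inside the margin.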